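`[CH2:2]=[S+:1][O-:5].C[C:6](C)=[CH:9]c1ncco1`

Put the two alkenes side by side on the page and the difference sits on one carbon. Each has a double bond between C6 and C9. C6 carries two methyl groups in both, and C9 carries one hydrogen and the group that changes: oxazol-2-yl in `C[C:6](C)=[CH:9]c1ncco1`, trifluoromethyl in `C[C:6](C)=[CH:9]C(F)(F)F`. The partner is the same in both, `[CH2:2]=[S+:1][O-:5]`, with its methylene carbon C2 and its oxygen O5 both on sulfur S1. Two bonds form, C2-C9 and O5-C6, and a ring of five atoms closes: C6, O5, S1, C2 and C9. The group that changes stands directly on an atom that gains a bond.

The forecaster reasoned that electron density would build up on the alkene at the transition state and settle on C9. It thought the group on C9 would decide how well the transition state is stabilized. To the forecaster, the trifluoromethyl group could stabilize that density only through the bonds. The forecaster argued that the oxazol-2-yl ring would withdraw through conjugation and spread the charge over its ring nitrogen. The forecaster expected the oxazol-2-yl member to have the lower barrier, and it guessed how wide the gap to the other member would be.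

Unless something else is named, an energy here is an electronic energy at ωB97M-V/def2-TZVP on geometries from B3LYP-D3(BJ)/def2-SVP in the gas phase, and a barrier is counted from the separated molecules. On the order of the two barriers, the blind forecast that the oxazol-2-yl member would have the lower barrier does not hold: the barrier in electronic energy above the separated molecules at ωB97M-V/def2-TZVP//B3LYP-D3(BJ)/def2-SVP in the gas phase for the trifluoromethyl member, 17.0 kcal/mol, is lower than that for the oxazol-2-yl member, 18.3 kcal/mol. The blind forecast of 2.5 kcal/mol for the gap by which the oxazol-2-yl member would lie below the other, both barriers taken in electronic energy above the separated molecules at ωB97M-V/def2-TZVP//B3LYP-D3(BJ)/def2-SVP in the gas phase, came out 3.8 kcal/mol too large. With the trifluoromethyl group swapped for the oxazol-2-yl group on C9, the barrier in electronic energy above the separated molecules at ωB97M-V/def2-TZVP//B3LYP-D3(BJ)/def2-SVP in the gas phase of the oxazol-2-yl member lies 1.3 kcal/mol above that of the trifluoromethyl member.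

Next come the two transition states, both endo. The group that changes stands on C9. The bond to look at next is C2-C9, the new link to that carbon. The bond orders are of Wiberg's kind, in the IAO basis, at B3LYP-D3(BJ)/def2-SVP. At the carbon that carries the group, the two members are about the same in the C2-C9 distance and the share of its change in bond order that C2-C9 has made, all at the transition state.

That leaves O5-C6, the other bond that forms, on the carbon next to C9. In the optimised structures, O5-C6 at the transition state of the trifluoromethyl member, 2.27 Å, is longer than that bond at the transition state of the oxazol-2-yl member, 2.14 Å. Counted by bond order, the share of its change in bond order that O5-C6 has made at the transition state of the trifluoromethyl member, 27%, is smaller than that at the transition state of the oxazol-2-yl member, 33%. Looking at one member alone, at the transition state of the oxazol-2-yl member, C2-C9 and O5-C6 are about equally far along. For the pair as a whole, the transition state is early in both members.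

The step ends at the ring with sulfur and oxygen side by side, `CC1(C)OSC[C@@H]1c1ncco1` and `CC1(C)OSC[C@@H]1C(F)(F)F`. For the two products, the reaction energy in electronic energy between the separate, relaxed molecules of the two sides at ωB97M-V/def2-TZVP//B3LYP-D3(BJ)/def2-SVP in the gas phase for the trifluoromethyl member, -38.6 kcal/mol, is lower than that for the oxazol-2-yl member, -36.4 kcal/mol. For a second reading of the two barriers, the barrier in electronic energy above the separated molecules at B3LYP-D3(BJ)/def2-SVP in the gas phase for the oxazol-2-yl member, 8.1 kcal/mol, is higher than that for the trifluoromethyl member, 5.7 kcal/mol.

How does the O5-C6 distance at the transition state go with the barrier in this pair?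

In this pair the lower barrier in electronic energy above the separated molecules at ωB97M-V/def2-TZVP//B3LYP-D3(BJ)/def2-SVP in the gas phase goes with the longer O5-C6 distance at the transition state.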